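Take the ring of five reacting atoms at the saddle point, the ring in which the bonds change, and read its atoms off the reaction as drawn: `CC[C:2](C)=[N+:3]=[N-:9].C[CH:8]=[CH2:4]>>CC[C@:2]1(C)[N:3]=[N:9][C@H:8](C)[CH2:4]1`. The step drawn here, read from left to right, is a 1,3-dipolar cycloaddition of a diazo compound to an alkene.

What do you have on the left of the arrow? The first molecule is the diazo compound, `CC[C:2](C)=[N+:3]=[N-:9]`. Its carbon C2 carries an ethyl group and a methyl group, and a double bond joins it to N3. N3 bears the formal plus charge, and a second double bond joins it to N9, the terminal nitrogen, which bears the formal minus charge. The second molecule is the alkene, `[CH2:4]=[CH:8]C`, a chain of three carbons. C8 carries a methyl group and one hydrogen, C4 is the methylene end, and a double bond joins C8 to C4.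

Which atoms become bonded? Look at the two termini of the diazo compound. At its carbon terminus, the new bond C2-C4 forms, to the methylene end of the alkene. At its nitrogen terminus, the new bond N9-C8 forms, to the alkene carbon that carries the methyl group. And the bonds already there? C2-N3 drops to a single bond, and C4-C8 drops to a single bond, in the same step. N3-N9 is drawn as a double bond on both sides of the arrow.

What is new in the product? It has a five-membered ring that holds both nitrogens, and neither nitrogen bears a formal charge. C2 now bears the ethyl group, the methyl group, N3 and C4, with no hydrogen on it. C8 bears its methyl group, its hydrogen, N9 and C4. Both C2 and C8 are drawn as stereocentres.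

Both barriers count from the separated molecules, at B3LYP-D3(BJ)/def2-SVP, with geometries and harmonic frequencies of that level, as ideal gases at 298.15 K and 1 atm each; in this class two molecules meet at the saddle point. A Gibbs free energy of activation adds to the electronic barrier the changes in zero-point energy, thermal enthalpy and, times minus the temperature, entropy. 9.4 kcal/mol in electronic energy, 23.8 kcal/mol in free energy: a correction of +14.4 kcal/mol. By itself the entropy term is +13.7 kcal/mol: two molecules that moved freely are one unit at the saddle point, and that motion is now vibration. Over 641 counted reactions of the class: a median of +14.4 kcal/mol, +13.4 kcal/mol to +15.5 kcal/mol for four in five; here it lies inside that range. For a further reaction of the class: its electronic barrier plus 14.4 kcal/mol, margin 1.1 kcal/mol: enough in at least four of five counted reactions. Here: 23.8 kcal/mol by the sum, 23.8 kcal/mol by the calculation: 0.0 kcal/mol apart, inside the margin.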